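Student: In `[H]/N=[C:8]([C:9](N)=O)/[C:5](C)=[N:3]/C>>C[N:3]([C:9](N)=O)[C:5](C)=[C:8]=N`, what has to happen to the bonds, and how high is the climb?

Begin with what the drawing of the reactant `[H]/N=[C:8]([C:9](N)=O)/[C:5](C)=[N:3]/C` tells you. C9 is the carbonyl carbon of a primary amide group, and it hangs on C8. C8 is an imine carbon whose nitrogen bears a hydrogen. Next to C8 sits C5, which carries a methyl group and is double-bonded to N3, and N3 bears a methyl group of its own. In the product `C[N:3]([C:9](N)=O)[C:5](C)=[C:8]=N` the amide carbon is bonded to N3, and C8 sits in the middle of a cumulated unit between C5 and its own nitrogen. Set the two drawings side by side: C9-N3 forms and C9-C8 breaks. C8-C5 rises to a double bond, and C5-N3 drops to a single bond. The four reacting atoms C9, C8, C5 and N3 make up a four-membered ring at the transition state.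

A forecaster who saw only the structures reasoned as follows. The forecaster argued that the lone pair on N3 would make it nucleophilic toward C9, so the new bond should begin to form before the old one is much stretched. The forecaster thought that the carbonyl could accept electron density at the transition state, and that the amino group on C9 would stabilise positive character there. It therefore expected the forming bond to be the one further along, and it expected the breaking bond to be the longer of the two at the transition state. The forecaster judged that a four-centre migration with no acid or base to help should be costly.

Now the geometry. The calculation gives 1.54 Å for C9-N3 and 2.27 Å for C9-C8 at the transition state. On the forming bond: the forecast of 1.85 Å for C9-N3 is 0.31 Å longer than the calculated value. On the breaking bond: the forecast of 2.05 Å for C9-C8 is 0.22 Å shorter than the calculated value.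

How far has each bond come? A word on the measure: the bond orders are of Wiberg's kind, in the IAO basis and the charges are IAO charges, at B3LYP-D3(BJ)/def2-SVP on the data set's geometries. The calculation finds that C9-N3 has made 65% of its change in bond order at the transition state, and that C9-C8 has made 72% of its change in bond order. On the two changing bonds: the blind forecast that C9-N3 would be further along than C9-C8 at the transition state has the numbers leaning against it: they put C9-C8 ahead, though not by enough on every measure for a firm call. The calculation also gives a synchronicity of 0.95 at the transition state. The other two bonds of the ring show a C8-C5 bond order of 1.12 at the transition state and a C5-N3 bond order of 1.58. On where the transition state stands between the two sides: the saddle point is late.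

Where does the charge sit on the migrating carbon and its two partners? The calculation gives a charge of 0.46 e on C9 at the transition state, a charge of -0.19 e on C8 and a charge of -0.07 e on N3.

Only now the energies, and a convention for them: what follows is electronic energy at B3LYP-D3/TZVP in the gas phase wherever nothing else is named, with each barrier counted from the reactant as the data set optimised it on its own. Bond orders and charges are ours, at B3LYP-D3(BJ)/def2-SVP on the geometries of the RGD1 data set; the energies are that set's own, at B3LYP-D3/TZVP; the set assigned the saddle point to this reaction with a trained classifier, and it reports no path followed from it at a DFT level. For the climb the calculation gives a barrier in electronic energy at B3LYP-D3/TZVP in the gas phase (above the reactant as the data set optimised it on its own) that comes to 56.7 kcal/mol. On that number: the blind forecast of 46.0 kcal/mol for the barrier in electronic energy at B3LYP-D3/TZVP in the gas phase (above the reactant as the data set optimised it on its own) lies 10.7 kcal/mol under the calculated value. Comparing the two sides, the calculation gives an 8.7 kcal/mol reaction energy in electronic energy at B3LYP-D3/TZVP in the gas phase (between the molecules of the two sides, each as the data set optimised it on its own). For the way back it gives a 48.1 kcal/mol reverse barrier in electronic energy at B3LYP-D3/TZVP in the gas phase (above the product as the data set optimised it on its own).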